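`C[C@@:3]1(c2c(F)c(F)c(F)c(F)c2F)[CH:8]=[CH:9][O:7]1>>C/[C:3](c1c(F)c(F)c(F)c(F)c1F)=[CH:8]/[CH:9]=[O:7]`

`C[Si](C)(C)[C@:3]1(C)[CH:8]=[CH:9][O:7]1>>C[Si](C)(C)/[C:3](C)=[CH:8]\[CH:9]=[O:7]`

Each of the two reactions drawn here, read from left to right, is a four-electron ring opening of a 2H-oxete.

The two structures differ at one position: C3 carries a pentafluorophenyl group in the pentafluorophenyl member and a trimethylsilyl group in the trimethylsilyl member. The pentafluorophenyl group is a benzene ring bonded to C3 through one ring carbon, with a fluorine atom on each of its other five carbons. The trimethylsilyl group is a silicon atom bonded to C3 and to three methyl groups. Everything else in the two reactants is drawn alike.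

Each reactant is a four-membered ring of three carbon atoms and one oxygen atom, with one carbon-carbon double bond in the ring. Around that ring, the saturated carbon C3 is bonded to O7 and to C8, C8 is double-bonded to C9, and C9 is bonded to O7. C3 also bears a methyl group.

In both reactions one bond breaks, O7-C3, and no bond forms between atoms that are apart in the reactant. In the same step, O7-C9 rises to a double bond, C8-C3 rises to a double bond, and C9-C8 drops to a single bond. The varied group therefore stands directly on an atom of the breaking bond. Each product is an open-chain unsaturated aldehyde, with C9 and O7 as its aldehyde group and C3 at the far end of the carbon-carbon double bond, bearing the methyl group and the varied group.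

Each structure is the one optimised at B3LYP-D3(BJ)/def2-SVP, whatever the level of its energy; both members' barriers are counted from the reactant at its lowest located minimum; no lower barrier is named where the two lie within 1.0 kcal/mol; the kind of energy and the medium stay the same throughout: electronic energy, in the gas phase.

At M06-2X/def2-TZVP one finds a barrier of 31.1 kcal/mol for the pentafluorophenyl member and of 26.0 kcal/mol for the trimethylsilyl member; the trimethylsilyl member's is the lower by 5.1 kcal/mol.

At ωB97M-V/def2-TZVP the calculation gives 28.4 kcal/mol for the pentafluorophenyl member and 23.0 kcal/mol for the trimethylsilyl member, a gap of 5.4 kcal/mol with the trimethylsilyl member as the lower.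

The change from M06-2X/def2-TZVP to ωB97M-V/def2-TZVP moves the pentafluorophenyl member's barrier by -2.7 kcal/mol and the trimethylsilyl member's by -3.0 kcal/mol; the gap, the trimethylsilyl member's barrier less the pentafluorophenyl member's, goes from -5.1 kcal/mol to -5.4 kcal/mol: a move of 0.3 kcal/mol.

With 367 pairs of 263 reactions of this class counted, a gap moves by 0.2 kcal/mol in the median where a barrier moves by 2.6 kcal/mol (sizes alone), and by 0.4 kcal/mol or less in eight pairs of ten; counted over the 295 pairs whose gap is called at M06-2X/def2-TZVP: the same order at ωB97M-V/def2-TZVP in 287, the other order in none, too close to call in 8; the count takes in this pair too.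

Should a further pair of this class come up, what the gap is at M06-2X/def2-TZVP serves as the estimate at ωB97M-V/def2-TZVP, and eight of ten stay within 0.4 kcal/mol of that; the barriers themselves move at least twice as far: 2.6 kcal/mol in the median against 0.2 kcal/mol; these numbers are on the change of level alone, not on how true either level is.

Worked on this pair: a move of 0.3 kcal/mol, within the allowance of 0.4 kcal/mol; and the order stands: the lower barrier is the trimethylsilyl member's at M06-2X/def2-TZVP and at ωB97M-V/def2-TZVP.

How often such an estimate holds was counted on some computed cases of the class; for further cases it may hold less often.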